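`O=C[C:5]1=[CH:4][C@H:7](c2ccccc2)[N:3]=[N:8][CH2:9]1>>O=C[C:5](/[CH:4]=[CH:7]/c1ccccc1)=[CH2:9].[N:3]#[N:8]`

`FC(F)[C:5]1=[CH:4][C@@H:7](c2ccccc2)[N:3]=[N:8][CH2:9]1>>FC(F)[C:5](/[CH:4]=[CH:7]/c1ccccc1)=[CH2:9].[N:3]#[N:8]`

Each of the two reactions drawn here, read from left to right, is a retro-Diels-Alder loss of dinitrogen from a 3,6-dihydropyridazine to a diene.

The one group changed from member to member sits on C5: the formyl member has a formyl group there, the difluoromethyl member a difluoromethyl group. One account of the ring serves for both. The starting material is a six-membered ring of four carbons and two nitrogens, running C5, C4, C7, N3, N8, C9 and back to C5. C4 and C5 share the ring's carbon-carbon double bond, and N3 and N8 share a nitrogen-nitrogen double bond. C7 carries a phenyl group and one hydrogen; C9 is a methylene.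

Two bonds break: C7-N3 and C9-N8. The ring opens there, and no bond forms between atoms that were apart. C7-C4 rises to a double bond, C5-C9 rises to a double bond, C4-C5 drops to a single bond, and N8-N3 rises to a triple bond.

The changed group stays on C5, an atom that keeps its three neighbours: C4, C9 and the group's own carbon. It stands one bond away from C9, which loses its bond to N8, and two bonds away from C7, which loses its bond to N3.

The products are dinitrogen, from N3 and N8, and an open-chain diene. In the diene, C9 is an end methylene doubly bonded to C5, C5 bears the formyl or difluoromethyl group, and C4 is doubly bonded to C7, which holds the phenyl group.

A gap is called only where it is larger than 1.0 kcal/mol; no structure is optimised anew in the solvent model: the geometries are the gas-phase ones; the zero of both barriers is the reactant at its lowest located minimum; the barriers are given in electronic energy, all of them at B3LYP-D3(BJ)/def2-SVP.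

For the formyl member the barrier in the gas phase is 4.4 kcal/mol, for the difluoromethyl member it is 6.1 kcal/mol; the formyl member's is the lower by 1.7 kcal/mol.

In a conductor-like polarizable continuum model of toluene one finds a barrier of 4.7 kcal/mol for the formyl member and of 6.7 kcal/mol for the difluoromethyl member, a gap of 2.0 kcal/mol with the formyl member as the lower.

The barriers move by +0.3 kcal/mol for the formyl member and by +0.6 kcal/mol for the difluoromethyl member between the gas phase and the conductor-like model of toluene; the gap, the difluoromethyl member's barrier less the formyl member's, goes from +1.7 kcal/mol to +2.0 kcal/mol: a move of 0.3 kcal/mol.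

Taking the counted pairs of the class together, 315 pairs of 253 reactions, a single barrier moves by a median of 1.1 kcal/mol, the gap of a pair by a median of 0.2 kcal/mol, signs left aside; eight of ten gaps stay within 0.4 kcal/mol; where the gap is called in the gas phase, in 144 pairs, the order holds in the conductor-like model of toluene in 127, turns in none and is too close to call in 17; the class's count takes in this pair too.

When a further pair of the class is taken up, the gap in the conductor-like model of toluene is estimated as the gap in the gas phase, plus or minus 0.4 kcal/mol in eight cases of ten; a single barrier is another matter: its median move, 1.1 kcal/mol, is at least twice the gap's, 0.2 kcal/mol; how true the continuum model is lies outside these numbers.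

This pair's gap moves by 0.3 kcal/mol, within the allowance of 0.4 kcal/mol; the order of the two holds, with the formyl member the lower in the gas phase as in the conductor-like model of toluene.

How often such an estimate holds was counted on some computed cases of the class; for further cases it may hold less often.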